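The ring of atoms in which the bonds change can be read from the reaction as drawn: `Br[C:2]([CH:4]=[CH2:5])=[CH2:7].C/[N:9]=[CH:8]/c1cccc(F)c1>>C[N:9]1[CH2:5][CH:4]=[C:2](Br)[CH2:7][C@@H:8]1c1cccc(F)c1`. At the transition state this ring holds six atoms, C7, C2, C4, C5, N9 and C8, and its shape is exo. Two bonds form: C7-C8 is a new bond, and C5-N9 is a new bond. C7-C2 drops to a single bond, C4-C5 drops to a single bond and C8-N9 drops to a single bond, while C2-C4 rises to a double bond. The step drawn here, read from left to right, is a hetero-Diels-Alder reaction of a diene with a heterodienophile.

A sceptic stops at the phrase "the barrier" and asks what it refers to. One saddle point can carry several correct numbers. Which kind of energy is meant? Counted from which zero? What happens to the figure as each further term joins it?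

The convention has to come before any number. Unless something else is named, barriers are counted from the separated molecules and given in electronic energy, in the gas phase, at ωB97M-V/def2-TZVP//B3LYP-D3(BJ)/def2-SVP. Counted that way, the climb to the saddle point comes out as a 20.7 kcal/mol barrier above the separated molecules, in electronic energy at ωB97M-V/def2-TZVP//B3LYP-D3(BJ)/def2-SVP in the gas phase.

What does the vibrational ground state add to that? The calculation arrives at a 22.5 kcal/mol barrier above the separated molecules, in electronic energy with zero-point energy at ωB97M-V/def2-TZVP//B3LYP-D3(BJ)/def2-SVP in the gas phase. Now the enthalpy: the same saddle point carries a 21.9 kcal/mol barrier above the separated molecules, in enthalpy at ωB97M-V/def2-TZVP//B3LYP-D3(BJ)/def2-SVP in the gas phase.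

What happens on the step to a free energy? Going from electronic energy to free energy (harmonic, 1 atm) at B3LYP-D3(BJ)/def2-SVP in the gas phase raises the barrier, counted from the separated molecules, by 15.3 kcal/mol. With the energies of the opening convention, the saddle point stands at a 36.0 kcal/mol barrier above the separated molecules, in free energy (harmonic, 1 atm) at ωB97M-V/def2-TZVP//B3LYP-D3(BJ)/def2-SVP in the gas phase.

That figure leaves a question open: how are the low modes treated? The treatment after Grimme yields a 37.1 kcal/mol barrier above the separated molecules, in free energy (low modes after Grimme, 1 atm) at ωB97M-V/def2-TZVP//B3LYP-D3(BJ)/def2-SVP in the gas phase.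

And at which standard state is each species taken? The standard state of a free energy for dissolved species is the fixed reference concentration at which every species is counted, in place of a fixed gas pressure. At that reference the harmonic treatment yields a 34.1 kcal/mol barrier above the separated molecules, in free energy (harmonic, 1 M) at ωB97M-V/def2-TZVP//B3LYP-D3(BJ)/def2-SVP in the gas phase. The same reference with the low modes after Grimme leaves a 35.2 kcal/mol barrier above the separated molecules, in free energy (low modes after Grimme, 1 M) at ωB97M-V/def2-TZVP//B3LYP-D3(BJ)/def2-SVP in the gas phase.

Where does the step lead?

The step ends with a -26.2 kcal/mol reaction energy between the minima at the two ends of the path, in electronic energy at B3LYP-D3(BJ)/def2-SVP in the gas phase.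

The path ends on a -28.3 kcal/mol reaction energy between the minima at the two ends of the path, in electronic energy at ωB97M-V/def2-TZVP//B3LYP-D3(BJ)/def2-SVP in the gas phase.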